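In `O1c2c(C=CC1(C)C)c1c(cc2O)[C@H]2[C@@H](O1)c1c(OC2)[c:9]c(c(CC=C(C)C)c1)OC[CH:8]=[CH2:3]>>C1[CH:8][CH2:3][c:9]2c(O1)c(cc1c2OC[C@H]2c3cc(c4c(C=CC(O4)(C)C)c3O[C@@H]12)O)CC=C(C)C`, C9 is a ring carbon that carries the radical, and both ring carbons beside it bear an oxygen. One of these oxygens carries the allyl group, with C8 as its inner alkene carbon and C3 as its methylene end.

As drawn, the step is a closure of a six-membered ring by an aryl radical onto an allyl group.

Which bonds change? C3-C9 forms, and C3-C8 falls to a single bond. In the product, the unpaired electron sits on C8.

What do the structures lead one to expect? The forecaster reasoned that an aryl radical would be very reactive. It reasoned that trading a weak pi bond for a strong carbon-carbon sigma bond would release much energy. The transition state should then be early, with a long forming bond. The forecaster thought that attack at an unsubstituted terminal carbon would be favourable. The tether should add a cost, since the link through oxygen would have to fold to bring C3 up to the radical orbital. The forecaster expected the ether oxygen to make rotation of the allyl group out of plane a little costlier. The closing ring might also pull the forming bond slightly shorter than in open additions.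

How long is the forming bond at the saddle point? The transition state has C3-C9 at 2.33 Å at the transition state, and the product has a C3-C9 length of 1.51 Å at the product end of the path.

The blind forecast of 2.32 Å for C3-C9 at the saddle point proved 0.01 Å too short.

The other changing bond appears in the calculation with C3-C8 at 1.32 Å at the reactant end of the path, a C3-C8 distance of 1.34 Å in the transition state and a C3-C8 distance of 1.48 Å in the path's last minimum.

How high does the barrier lie? For the energies, the zero is the minimum on the reactant side, in gas-phase electronic energy.

The source of geometries and energies is a neural network potential named OrbMol v2.

This closure has a barrier that comes to 7.6 kcal/mol. The barrier belongs to one initial conformer.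

The blind forecast of 7.0 kcal/mol for the barrier was 0.6 kcal/mol too low.

Where does the step finish? The computed closure has a reaction energy that comes to -40.4 kcal/mol between the path's two minima. The potential was fitted to ωB97M-V in def2-TZVPD.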